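Look at the groups around the reacting atoms in `FC(F)(F)[C@H:5]([CH2:2][CH:3]=[CH2:6])[C:8](C(F)(F)F)=[CH2:1]>>FC(F)(F)/[CH:5]=[C:8](\C(F)(F)F)[CH2:1][CH2:6][CH:3]=[CH2:2]`. C5 carries a hydrogen and a trifluoromethyl group. Its neighbour C8 carries a second trifluoromethyl group and the methylene end C1, while C6 is the methylene end of the other double bond.

As drawn, from left to right, this step is a Cope rearrangement.

So what must change? C6-C1 forms and C2-C5 breaks in the same step. C3-C2 and C5-C8 each rise to a double bond, while C6-C3 and C8-C1 each drop to a single bond. At the saddle point the reacting atoms form a ring of six atoms, in a chair.

What would you expect from the structures alone? The forecaster reasoned that the trifluoromethyl group on C5 should help the breaking of C2-C5. It argued that the trifluoromethyl group on C8 should stabilize radical or charged character at the central carbons. The forecaster expected a barrier somewhat below that of the unsubstituted diene. For the whole step it expected a downhill run, since a trisubstituted alkene should appear in the product. The forecaster judged that two fluorinated groups on one double bond should limit that gain.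

How high is the barrier, then? First fix the terms: unless something else is named, an energy here is an electronic energy at ωB97M-V/def2-TZVP on geometries from B3LYP-D3(BJ)/def2-SVP in the gas phase and a barrier is counted from the reactant at its lowest located minimum. The calculation puts the saddle point at a barrier that comes to 37.0 kcal/mol above the reactant at its lowest located minimum, in electronic energy at ωB97M-V/def2-TZVP//B3LYP-D3(BJ)/def2-SVP in the gas phase. On that height, the blind forecast of 29.0 kcal/mol for the barrier in electronic energy above the reactant at its lowest located minimum at ωB97M-V/def2-TZVP//B3LYP-D3(BJ)/def2-SVP in the gas phase proved 8.0 kcal/mol too low.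

Now change the kind of energy. With zero-point energy you reach a barrier that comes to 36.2 kcal/mol above the reactant at its lowest located minimum, in electronic energy with zero-point energy at ωB97M-V/def2-TZVP//B3LYP-D3(BJ)/def2-SVP in the gas phase. Enthalpy gives a barrier that comes to 35.6 kcal/mol above the reactant at its lowest located minimum, in enthalpy at ωB97M-V/def2-TZVP//B3LYP-D3(BJ)/def2-SVP in the gas phase. Next comes a barrier that comes to 38.1 kcal/mol above the reactant at its lowest located minimum, in free energy (harmonic, 1 atm) at ωB97M-V/def2-TZVP//B3LYP-D3(BJ)/def2-SVP in the gas phase.

What about soft vibrations? The treatment of low modes after Grimme gives each vibration an entropy between that of a harmonic oscillator and that of a free rotor, the closer to the rotor the softer the vibration, and it leaves zero-point energy and enthalpy harmonic. That treatment brings a barrier that comes to 37.2 kcal/mol above the reactant at its lowest located minimum, in free energy (low modes after Grimme, 1 atm) at ωB97M-V/def2-TZVP//B3LYP-D3(BJ)/def2-SVP in the gas phase.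

And the standard state? The harmonic treatment then gives a barrier that comes to 38.1 kcal/mol above the reactant at its lowest located minimum, in free energy (harmonic, 1 M) at ωB97M-V/def2-TZVP//B3LYP-D3(BJ)/def2-SVP in the gas phase. The low-mode treatment gives a barrier that comes to 37.2 kcal/mol above the reactant at its lowest located minimum, in free energy (low modes after Grimme, 1 M) at ωB97M-V/def2-TZVP//B3LYP-D3(BJ)/def2-SVP in the gas phase.

Now keep the geometries and change the method. Level after level on the same structures (the saddle point and the minima on both sides, from B3LYP-D3(BJ)/def2-SVP), the barrier in electronic energy above the reactant at its lowest located minimum in the gas phase reads 31.1 kcal/mol at B3LYP-D3(BJ)/def2-SVP, 32.1 kcal/mol at PBE0-D3(BJ)/def2-TZVP, 36.7 kcal/mol at ωB97X-D/def2-SVP and 37.0 kcal/mol at ωB97M-V/def2-TZVP. Take each step away from the method of the geometries in turn. Going from B3LYP-D3(BJ)/def2-SVP to PBE0-D3(BJ)/def2-TZVP//B3LYP-D3(BJ)/def2-SVP, in electronic energy in the gas phase, moves the barrier, counted from the reactant at its lowest located minimum, by 1.0 kcal/mol: the two values count as about the same. Going from B3LYP-D3(BJ)/def2-SVP to ωB97X-D/def2-SVP//B3LYP-D3(BJ)/def2-SVP, in electronic energy in the gas phase, raises the barrier, counted from the reactant at its lowest located minimum, by 5.6 kcal/mol.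

Where does the step lead? The calculation finds a reaction energy that comes to 4.7 kcal/mol between the reactant and the product, each at its lowest located minimum, in electronic energy at ωB97M-V/def2-TZVP//B3LYP-D3(BJ)/def2-SVP in the gas phase. The path shows a reaction energy that comes to 4.1 kcal/mol between the minima at the two ends of the path, in electronic energy at ωB97M-V/def2-TZVP//B3LYP-D3(BJ)/def2-SVP in the gas phase. The geometry method returns a reaction energy that comes to 4.4 kcal/mol between the minima at the two ends of the path, in electronic energy at B3LYP-D3(BJ)/def2-SVP in the gas phase. The blind forecast of -8.0 kcal/mol for the reaction energy in electronic energy between the reactant and the product, each at its lowest located minimum at ωB97M-V/def2-TZVP//B3LYP-D3(BJ)/def2-SVP in the gas phase proved 12.7 kcal/mol too low.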